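Begin with what is drawn: `C1CCN(c2c(-c3c(F)cc(cc3)C#N)[c:2](nc3n2ncn3)[Cl:8])CCCC1.C1CC[NH:3]C1>>N1(c2c([c:2]([NH+:3]3CCCC3)nc3n2ncn3)-c2c(F)cc(cc2)C#N)CCCCCCC1.[Cl-:8]`. C2 carries Cl8. One neighbour of C2 is a nitrogen of the fused ring system; the other is a ring carbon that bears a benzene ring with a fluorine and a cyano group. The next carbon of the fused system carries the nitrogen of an eight-membered ring. The pyrrolidine is a five-membered ring. Its N3 bears one hydrogen, and in the product it bears that hydrogen and a positive charge. Comparing the two sides, C2-N3 forms, C2-Cl8 breaks, and Cl8 stands alone as a chloride anion. In kind, the step is an attack by a neutral amine at a heteroaryl carbon that bears chlorine.

What has to be known before anyone quotes "the barrier"? Which kind of energy is meant? From which zero is it counted? How far does the number move with each choice?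

For the height of the saddle point, barriers count from the separate molecules, in gas-phase electronic energy, where nothing else is named. The origin of both geometries and energies is a neural network potential, OrbMol v2. On that convention the computation gives a barrier of 7.9 kcal/mol, in electronic energy, above the separated molecules. The path was followed from one initial conformer.

Does a bare electronic number say enough about molecules that vibrate? The treatment of low modes after Grimme gives each vibration an entropy between that of a harmonic oscillator and that of a free rotor, nearer the rotor the softer the vibration, while zero-point energy and enthalpy stay harmonic. With that treatment in place, free energy (Grimme's treatment of low modes, at 298 K and 1 atm) instead of electronic energy raises the barrier counted from the separate molecules by 15.5 kcal/mol. The free-energy figure for the step is a barrier of 23.4 kcal/mol, in free energy, above the separated molecules.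

And the zero? The two partners also form a bound minimum of their own, and a count can begin there. The electronic barrier is 10.6 kcal/mol higher from the complex of both partners than from the separated molecules. The electronic figure on that count is a barrier of 18.5 kcal/mol, in electronic energy, above the two partners' complex. Its free-energy counterpart is a barrier of 20.2 kcal/mol, in free energy, above the two partners' complex.

What remains is where the step leads. This step has a reaction energy of -11.3 kcal/mol, in electronic energy, between the two end minima, the products lying together as an ion pair (a count that starts at the reactant complex). The potential was fitted to ωB97M-V with def2-TZVPD. The energy of the saddle point was lowered by three tenths of a kcal/mol, a shift fitted to DFT on similar steps.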